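How much does the barrier of this step depend on the calculation behind it?

Start with what sits on the reacting atoms. In `C=C(C)[CH:6](N)[NH2:5].N=[C:1]=[NH:2]>>[H]/[N:5]=[C:6](\N)C(=C)C.[H]/N=[CH:1]/[NH2:2]`, C6 carries H6, an amino group, the nitrogen N5 and an isopropenyl group, and C1 stands between two nitrogens, N2 and one other, with a double bond to each. The steps classed with this one are steps that start from two molecules, taken from a public data set and computed anew; they share one pattern of bonds with it: a carbon-hydrogen bond forms, a hydrogen-nitrogen bond forms, a carbon-hydrogen bond breaks, a hydrogen-nitrogen bond breaks, a carbon-nitrogen single bond becomes a double bond and a carbon-nitrogen double bond becomes a single bond. In the steps of one class the same bonds change and the same ones share an atom; the members have at most 9 non-hydrogen atoms.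

N5 is an amino nitrogen that bears H5 and a further hydrogen, and N2 bears one hydrogen, as does the other nitrogen on C1. The isopropenyl group has its carbon-carbon double bond directly next to C6. Two hydrogens change owners. H6 passes from C6 to C1: C6-H6 breaks and C1-H6 forms. H5 passes from N5 to N2: H5-N5 breaks and N2-H5 forms. In the same step C6-N5 rises to a double bond and C1-N2 drops to a single bond. At the saddle point the reacting atoms C6, H6, C1, N2, H5 and N5 form a ring of six atoms. In the products N5 bears one hydrogen, C1 bears the former H6, N2 bears two hydrogens, the former H5 among them, and C6 has three neighbours.

Electronic energies in the gas phase, barriers from the separated molecules; both levels on geometries from B3LYP-D3(BJ)/def2-SVP. Between M06-2X/def2-TZVP and ωB97M-V/def2-TZVP this step's barrier moves by +0.1 kcal/mol: from 38.7 kcal/mol to 38.8 kcal/mol. Of its class 33 steps are computed alike: for them that move has a median of +0.9 kcal/mol, and eight of ten lie between -0.1 kcal/mol and +1.4 kcal/mol: this step lies inside that span. The class moves by +0.9 kcal/mol in the median, by less than its allowance; on a single step the median may help or not; for a next step computed alike expect the barrier at ωB97M-V/def2-TZVP within 1.0 kcal/mol of its barrier at M06-2X/def2-TZVP plus the class's median: of the steps counted, eight of ten or more bear that out. Left as it stands, this step's 38.7 kcal/mol at M06-2X/def2-TZVP lies 0.1 kcal/mol from its barrier at ωB97M-V/def2-TZVP; the sum with the median, 39.6 kcal/mol, is 0.8 kcal/mol off, within the allowance; for this one step adding the median widens the miss. This step is itself among the 33 steps counted.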